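How far along its path does the saddle point of this step lie, and does the step go with the others of its class?

Let us take it from the drawing and stay with what sits on the named atoms: `CC(C)(C)[C@:8]1([N+:7](=[O:6])[O-:9])CCC[CH2:3]1>>CC(C)(C)[C:8]1=[CH:3]CCC1.[N:7](=[O:6])[OH:9]`. C8 is a ring carbon with four bonds to heavy atoms: one to the tert-butyl group, one to N7 of the nitro group, one to C3 and one to a ring methylene group. It carries no hydrogen of its own. C3 stands right next to it in the ring, a methylene carbon with two hydrogens, and H3 is one of them. The other ring neighbour of C3 is a further methylene group. The tert-butyl group carries three methyl groups and has no label on any of its atoms. In the nitro group, N7 bears a formal positive charge, O6 is joined to N7 by a double bond, and O9 is joined to N7 by a single bond and bears a formal negative charge. The carbon skeleton of the reactant is a cyclopentane ring of five carbons, and that ring stands on the right of the arrow as well, in `CC(C)(C)C1=CCCC1`, beside `O=NO`. The step drawn here, read from left to right, is a five-centre loss of nitrous acid from a nitroalkane.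

Now go through the labels, atom by atom. O9 takes up H3: H3-O9 forms. H3-C3 breaks, and C8-N7 breaks too, so one bond forms and two break. C3-C8 rises to a double bond. C8 keeps the tert-butyl group and ends with three neighbours, all of them carbon. C3 keeps its other hydrogen. The nitro group departs from C8 as a unit, with the former H3 now on O9, and the formal charges on N7 and O9 are gone from the right-hand side. As drawn, N7-O6 is a double bond on both sides of the arrow and N7-O9 a single bond on both sides. The three remaining ring methylene groups and the tert-butyl group stand the same on both sides. A path runs between these two ends, through one saddle point.

Energies are electronic, at B3LYP-D3(BJ)/def2-SVP in the gas phase, counted from the minimum at the reactant end of the path; how far a bond has come means the share made of its change in Wiberg bond order between the path's two ends. 36.7 kcal/mol is the barrier, +13.9 kcal/mol the reaction energy. The saddle point has H3-O9 at 1.30 Å (bond order 0.38), H3-C3 at 1.33 Å (bond order 0.45) and C8-N7 at 2.37 Å (bond order 0.16). On the mean the three forming and breaking bonds have come 61% of their way at the saddle point; the 37 steps of its class computed alike show a median of 61%, eight of ten between 60% and 62%: this step lies at that median. Up to a reaction energy of +18.9 kcal/mol, their median, these steps make up the less uphill half, with saddle points at a median of 61%; the other half at 61%: within a point of each other: in this class the two halves do not part; this step is of the less uphill half. Three classes computed alike, in the order of their median reaction energies, each with that median and with the median of how far the bonds have come at its saddle points: a 1,3-dipolar cycloaddition of a nitrile oxide to a nitrile, 59 steps: -52.5 kcal/mol, 21%; a 1,3-dipolar cycloaddition of a nitrile oxide to an imine, 35 steps: -33.2 kcal/mol, 24%; this step's class, 37 steps: +18.9 kcal/mol, 61%. Within one point of the median of this step's class: there lie eight of ten or more of its steps, and so much a next step of the class has to allow for.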